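`CC[C:9](=O)[C:5]#[N:1]`

C9 of `CC[C:9](=O)[C:5]#[N:1]`, propanoyl cyanide, bears an ethyl group and a doubly bonded oxygen, and its remaining bond goes to C5, the carbon of the cyano group. C5 has two neighbours, C9 and N1, and N1 is bonded to C5 alone, through a triple bond. Neither C5 nor N1 carries a hydrogen or any further group, and no atom of this molecule bears a formal charge. The reaction as drawn is `CC[C:9](=O)[C:5]#[N:1]>>CC[C:9](=O)[N+:1]#[C-:5]`, and its product `[C-]#[N+]C(=O)CC` is propanoyl isocyanide, an isomer of the starting molecule. The bonds that change in this step: a carbon-nitrogen bond forms and a carbon-carbon bond breaks; the members of its class, steps that start from one molecule, drawn from two public data sets and recomputed here, share this pattern. Membership goes by the changing bonds and by which of them share an atom, not by what else the molecule bears; the largest member has 10 non-hydrogen atoms.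

The reacting atoms stand in a row in the reactant, C9 joined to C5 and C5 joined to N1. C9-C5 breaks and the new bond C9-N1 forms, and the two bonds share C9, the carbon that bears the ethyl group and the oxygen. At the saddle point C9, C5 and N1 form a ring of three atoms. What is new in the product is the attachment of C9 to nitrogen: N1 now has two neighbours, C9 and C5, and carries a formal positive charge, while C5 is a terminal carbon with N1 as its one neighbour and carries a formal negative charge.

B3LYP-D3(BJ)/def2-SVP for energies, geometries and harmonic frequencies alike, an ideal gas at 298.15 K and 1 atm; in this class one molecule passes through the saddle point, and barriers count from the minimum at the reactant end of the path. From electronic to Gibbs free energy a barrier adds three changes: zero-point energy, thermal enthalpy, and entropy times minus the temperature. A correction of -1.3 kcal/mol leads from this step's barrier of 44.4 kcal/mol in electronic energy to 43.1 kcal/mol in free energy. -2.0 kcal/mol is the median correction over 250 of the class's steps, and -3.3 kcal/mol to -1.3 kcal/mol holds four in five of them; the step told here lies at the upper end of that range. On a further step of the class take 2.0 kcal/mol off the electronic barrier and keep a margin of 1.3 kcal/mol: that held in at least four of five counted steps. The rule's answer for this step is 42.4 kcal/mol, the calculated barrier 43.1 kcal/mol; they part by 0.7 kcal/mol: inside the margin.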